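`CC(=O)[CH:8]=[N+:3]=[N-:1].CCOC(=O)[C:6]#[CH:4]`

The ring comes first. At the saddle point the reacting atoms form a ring of five atoms: C8, N3, N1, C6 and C4. I write the step down: `CC(=O)[CH:8]=[N+:3]=[N-:1].CCOC(=O)[C:6]#[CH:4]>>CCOC(=O)[C:6]1=[CH:4][C@@H:8](C(C)=O)[N:3]=[N:1]1`. The step drawn here, read from left to right, is a 1,3-dipolar cycloaddition of a diazo compound to an alkyne.

I read the left side. C8 carries a hydrogen and the acetyl group, and it is joined to N3, with N1 at the end of the chain. In the other molecule C4 carries a hydrogen and C6 carries the ester group. I read the right side. Two bonds form: C8-C4 and N1-C6. A five-membered ring closes in the product. C4-C6 drops to a double bond. C8-N3 drops to a single bond.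

Now the levels. I take the saddle point and the minima on both sides as optimised at B3LYP-D3(BJ)/def2-SVP. Each other level is a single point on those structures. How high is the barrier at the level of the optimisation? What does each single point give? And the reaction energy? I fix my convention. Unless something else is named, barriers are counted from the separated molecules and given in electronic energy, in the gas phase, at B3LYP-D3(BJ)/def2-SVP.

In the calculation the step has a 10.3 kcal/mol barrier in electronic energy above the separated molecules at B3LYP-D3(BJ)/def2-SVP in the gas phase. I take the single points one at a time. The first gives a 15.2 kcal/mol barrier in electronic energy above the separated molecules at B3LYP/6-31G(d)//B3LYP-D3(BJ)/def2-SVP in the gas phase. The second gives a 13.9 kcal/mol barrier in electronic energy above the separated molecules at ωB97X-D/6-311+G(d,p)//B3LYP-D3(BJ)/def2-SVP in the gas phase.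

Now the two ends of the step. The optimisation level has a reaction energy of -49.3 kcal/mol in electronic energy between the separate, relaxed molecules of the two sides at B3LYP-D3(BJ)/def2-SVP in the gas phase. The first single point gives a reaction energy of -46.6 kcal/mol in electronic energy between the separate, relaxed molecules of the two sides at B3LYP/6-31G(d)//B3LYP-D3(BJ)/def2-SVP in the gas phase. The second gives a reaction energy of -52.0 kcal/mol in electronic energy between the separate, relaxed molecules of the two sides at ωB97X-D/6-311+G(d,p)//B3LYP-D3(BJ)/def2-SVP in the gas phase.

Back to the barrier. I set each single point against the level of the optimisation, in the same order. Going from B3LYP-D3(BJ)/def2-SVP to B3LYP/6-31G(d)//B3LYP-D3(BJ)/def2-SVP, in electronic energy in the gas phase, raises the barrier, counted from the separated molecules, by 4.9 kcal/mol. Next, going from B3LYP-D3(BJ)/def2-SVP to ωB97X-D/6-311+G(d,p)//B3LYP-D3(BJ)/def2-SVP, in electronic energy in the gas phase, raises the barrier, counted from the separated molecules, by 3.6 kcal/mol.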